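`C[Si](C)(C)[C:9]1=[C:5](C(F)(F)F)[O:10][C:3](=[O:8])[C:6]1=O>>C[Si](C)(C)[C:9]([C:5](C(F)(F)F)=[O:10])=[C:6]=O.[C-:3]#[O+:8]`

`CC[C:9]1=[C:5](C(F)(F)F)[O:10][C:3](=[O:8])[C:6]1=[O:2]>>CC[C:9]([C:5](C(F)(F)F)=[O:10])=[C:6]=[O:2].[C-:3]#[O+:8]`

As drawn, from left to right, either reaction is a loss of carbon monoxide from a furan-2,3-dione to an alpha-oxoketene.

One group is swapped between the two drawings: the trimethylsilyl member carries a trimethylsilyl group on C9, joined through silicon, and the ethyl member carries an ethyl group on C9, joined through its methylene carbon. Everything else in the two reactants is the same. Each reactant is a five-membered ring with one oxygen in it and two neighbouring carbonyl groups. Going round the ring from the swapped group, C9 is double-bonded to C5, and C5 bears a trifluoromethyl group and is bonded to the ring oxygen O10. O10 is bonded to the carbonyl carbon C3, which holds O8; C3 is bonded to the second carbonyl carbon C6, and C6 is bonded back to C9. In both members, O10-C3 and C3-C6 break, and no bond forms. C3 leaves the ring with O8 as carbon monoxide; C3-O8 is drawn double in the ring and triple in the product. C5-O10 rises to a double bond, making C5 a ketone carbon. C9-C5 drops to a single bond, and C6-C9 rises to a double bond. The swapped group stands on C9, an atom that keeps its three neighbours, right next to C6, one end of the breaking C3-C6 bond. The organic product is an open chain: C9 holds the swapped group, the ketone carbon C5 and the ketene carbon C6. Carbon monoxide is the second product.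

The barriers are told in electronic energy, in the gas phase; a barrier means, for both members, the height above the reactant at its lowest located minimum; one set of geometries, from B3LYP-D3(BJ)/def2-SVP, serves both levels; no lower barrier is named where the two lie within 1.0 kcal/mol.

The trimethylsilyl member comes to a barrier of 25.6 kcal/mol at M06-2X/def2-TZVP, the ethyl member to one of 28.7 kcal/mol: the two lie 3.1 kcal/mol apart, and the trimethylsilyl member has the lower barrier.

At ωB97M-V/def2-TZVP one finds a barrier of 25.9 kcal/mol for the trimethylsilyl member and of 28.5 kcal/mol for the ethyl member: the trimethylsilyl member has the lower one, by 2.6 kcal/mol.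

Going from M06-2X/def2-TZVP to ωB97M-V/def2-TZVP, the barrier of the trimethylsilyl member moves by +0.3 kcal/mol, that of the ethyl member by -0.2 kcal/mol; the gap between the two, counted as the ethyl member's barrier less the trimethylsilyl member's, changes from +3.1 kcal/mol to +2.6 kcal/mol, by 0.5 kcal/mol.

Among 345 counted pairs that 238 reactions of the class form, a barrier's move has a median size of 1.2 kcal/mol, a gap's move one of 0.2 kcal/mol, and eight of ten gaps move by no more than 0.6 kcal/mol; 196 of the pairs have a gap that is called at M06-2X/def2-TZVP: at ωB97M-V/def2-TZVP the order is kept in 186 of these, turned round in none and too close to call in 10; this pair is among those counted.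

As for a further pair of this class, the gap at M06-2X/def2-TZVP stands for the gap at ωB97M-V/def2-TZVP, give or take 0.6 kcal/mol in eight cases of ten; against a gap's 0.2 kcal/mol, a barrier's own median move is 1.2 kcal/mol: twice as much or more; the 0.6 kcal/mol comes from the spread of the gaps' moves and holds nothing of the error of either level.

The gap of this pair moves by 0.5 kcal/mol, which lies within the 0.6 kcal/mol of eight in ten; the trimethylsilyl member has the lower barrier at M06-2X/def2-TZVP and at ωB97M-V/def2-TZVP alike: the order holds.

How often such an estimate holds was counted on some computed cases of the class; for further cases it may hold less often.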